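Take the structures as drawn, and look at what sits on the atoms that react: `CC(C)C[C:7]#[N+:5][N-:1][CH:4]=[CH2:2]>>CC(C)C[C:7]1=[N:5][N:1]=[CH:4][CH2:2]1`. An isobutyl group sits on C7, joined through its methylene carbon, and a vinyl group, made up of C4 and C2, sits on N1. The step drawn here, read from left to right, is a 1,5-electrocyclisation of an N-vinyl nitrile imine.

What is the reactant, then? Read along its chain and you meet C7, N5, N1, C4 and C2 in a row. C7 is tied to N5 by a triple bond and bears no hydrogen. N5 carries the formal positive charge. N1, joined to N5 by a single bond, carries the formal negative charge. N1 is joined to C4 by a single bond, and C4 to C2 by a double bond. C4 bears one hydrogen and C2 bears two, which makes C2 the methylene end of the chain.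

Which atoms have to meet? You want C7 and C2, the two ends of that row. The C7-C2 bond forms and closes a ring. The C7-N5 bond goes from triple to double. N1-C4 rises to a double bond, and C4-C2 drops to a single bond. No bond of the isobutyl group changes.

And what is new in the product? You now have a neutral ring of five atoms with no formal charges. C2 is a ring methylene between C4 and C7, and C7 bears the isobutyl group as its one substituent.

The geometries come from B3LYP-D3(BJ)/def2-SVP; the barriers, electronic energies in the gas phase, count from the reactant at its lowest located minimum. This step's barrier reads 18.4 kcal/mol at B3LYP-D3(BJ)/def2-SVP and 14.8 kcal/mol at ωB97M-V/def2-TZVP, a move by -3.6 kcal/mol. Of its class 100 steps are computed alike: for them that move has a median of -3.4 kcal/mol, and eight of ten lie between -4.6 kcal/mol and -2.9 kcal/mol: this step lies inside that span. The barrier at B3LYP-D3(BJ)/def2-SVP with the class's median added came within 1.2 kcal/mol of the barrier at ωB97M-V/def2-TZVP in eight of ten or more of these steps: allow for as much on a next step of the class. On this step itself 18.4 kcal/mol with the median added gives 15.0 kcal/mol, 0.2 kcal/mol from the 14.8 kcal/mol at ωB97M-V/def2-TZVP: within that allowance; with nothing added the two barriers lie 3.6 kcal/mol apart; this step is one of the 100 steps counted.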